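`C/[CH:9]=[CH:4]/[CH:7]=[CH:8]/Cl.C[CH:1]=[O:2]>>C[C@@H:9]1[CH:4]=[CH:7][C@H:8](Cl)[C@H:1](C)[O:2]1`

`CO/[CH:8]=[CH:7]/[CH:4]=[CH:9]/C.C[CH:1]=[O:2]>>CO[C@H:8]1[CH:7]=[CH:4][C@@H:9](C)[O:2][C@H:1]1C`

The two reactions drawn here belong to one class: read from left to right, each is a hetero-Diels-Alder reaction of a diene with a heterodienophile.

Common to the chloro member and the methoxy member is the heterodienophile, acetaldehyde, whose carbon-oxygen double bond C1-O2 has a methyl group on C1. Also common is the conjugated chain of four diene carbons, C9, C4, C7 and C8, with a methyl group on C9. In both reactions, two new bonds form: C8-C1 and C9-O2. No bond breaks outright in the drawing. C1-O2 drops to a single bond, C4-C9 and C8-C7 each drop to a single bond, and C7-C4 rises to a double bond. The reacting atoms form a ring of six atoms at each transition state, and both transition states are endo.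

The one group that is changed stands on C8: a chlorine atom in the chloro member, and a methoxy group, attached through its oxygen, in the methoxy member. C8 is itself a reacting atom, the diene end of the new bond C8-C1. Each product is a six-membered ring of O2, C1, C8, C7, C4 and C9, with methyl groups on C1 and C9 and the varied group on C8. C1, C8 and C9 are drawn as stereocentres.

No lower barrier is named where the two lie within 1.0 kcal/mol; the zero of both barriers is the separated molecules; one set of geometries, from B3LYP-D3(BJ)/def2-SVP, serves both levels; every barrier below is an electronic energy in the gas phase.

The barriers at M06-2X/def2-TZVP are 23.5 kcal/mol for the chloro member and 27.1 kcal/mol for the methoxy member, a gap of 3.6 kcal/mol with the chloro member as the lower.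

At ωB97M-V/def2-TZVP the calculation gives 23.3 kcal/mol for the chloro member and 26.7 kcal/mol for the methoxy member; the chloro member's is the lower by 3.4 kcal/mol.

Going from M06-2X/def2-TZVP to ωB97M-V/def2-TZVP, the barrier of the chloro member moves by -0.2 kcal/mol, that of the methoxy member by -0.4 kcal/mol; taken as the methoxy member's barrier less the chloro member's, the gap is +3.6 kcal/mol at M06-2X/def2-TZVP and +3.4 kcal/mol at ωB97M-V/def2-TZVP, a move of 0.2 kcal/mol.

Among 527 counted pairs that 530 reactions of the class form, the sizes of the moves have these medians: 0.5 kcal/mol for a barrier, 0.2 kcal/mol for a gap; for eight of ten gaps the move is 0.4 kcal/mol or less; where the gap is called at M06-2X/def2-TZVP, in 379 pairs, the order holds at ωB97M-V/def2-TZVP in 361, turns in none and is too close to call in 18; this pair is among those counted.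

If a further pair of this class is in question, the gap at ωB97M-V/def2-TZVP is estimated as the gap at M06-2X/def2-TZVP, plus or minus 0.4 kcal/mol in eight cases of ten; a single barrier is another matter: its median move, 0.5 kcal/mol, is at least twice the gap's, 0.2 kcal/mol; how true either level is lies outside these numbers.

This pair's own move of the gap, 0.2 kcal/mol, lies within the 0.4 kcal/mol that covers eight cases of ten; the order of the two holds, with the chloro member the lower at M06-2X/def2-TZVP as at ωB97M-V/def2-TZVP.

How often such an estimate holds was counted on some computed cases of the class; for further cases it may hold less often.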